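`CC(C)[C:9]1=[C:6](C)[CH2:3][C:1](=[O:8])[CH2:5]1`

Put your finger on the bonds C5-C1 and C3-C1, then on C5-C9, C6-C3, C9-C6 and C1-O8, in this reaction: `CC(C)[C:9]1=[C:6](C)[CH2:3][C:1](=[O:8])[CH2:5]1>>CC(C)[C:9]([C:6](C)=[CH2:3])=[CH2:5].[C-:1]#[O+:8]`. As drawn, from left to right, this step is a cheletropic loss of carbon monoxide from a cyclic ketone to a diene. What do you have on the left? You have one molecule, a five-membered cyclic ketone with one carbon-carbon double bond in its ring. Its carbonyl carbon is C1, doubly bonded to O8 and held in the ring by the methylene carbons C3 and C5. C9 and C6 are the two carbons of the ring double bond; C9 carries an isopropyl group and C6 a methyl group. And on the right? You have two molecules. One is an open-chain diene that holds every carbon of the ketone but C1. The other is carbon monoxide, with a formal negative charge on C1 and a formal positive charge on O8. Which bonds are gone? C5-C1 breaks and C3-C1 breaks. Which bonds are new? No two atoms that stand apart on the left are joined on the right. Instead, C5-C9 rises to a double bond and C6-C3 rises to a double bond, while C9-C6 drops to a single bond. C1-O8 rises to a triple bond. The two reaction energies told here are taken between the separate, relaxed molecules of the two sides, as the product side's energy less the reactant side's; the level is B3LYP-D3(BJ)/def2-SVP in the gas phase, for geometries and harmonic frequencies too; in this class one molecule becomes two; 298.15 K, every species an ideal gas at 1 atm. This step has an electronic reaction energy of 34.0 kcal/mol; in free energy it stands at 20.5 kcal/mol: a correction of -13.5 kcal/mol. By itself the entropy term is -11.1 kcal/mol: each of the two products has translation and rotation of its own, where the one reactant had a single share; the remaining -2.4 kcal/mol of the correction comes from zero-point energy and thermal enthalpy. Leaving the class aside and counting all 8,144 computed steps in which one molecule becomes two, none larger than 24 non-hydrogen atoms, the median of the corrections is -15.1 kcal/mol and four in five fall between -17.1 kcal/mol and -13.3 kcal/mol; for a step whose class is not counted, that gives: electronic reaction energy less 15.1 kcal/mol, margin 2.0 kcal/mol. The margin is too narrow for some kinds of splitting, though, which take off about 18 kcal/mol. -14.8 kcal/mol is the median correction of 454 counted steps of this one class; four in five of them lie from -15.3 kcal/mol to -14.1 kcal/mol; this step lies over that range. The reaction energy in free energy of a further step of this class is estimated by its electronic reaction energy less 14.8 kcal/mol, the margin being 0.7 kcal/mol, that range's farthest reach from its median; a margin here is on the correction alone, not on the reaction energy's own accuracy. For this step the coarser estimate is 18.9 kcal/mol, the computed value 20.5 kcal/mol: 1.6 kcal/mol away, inside the coarser rule's margin of 2.0 kcal/mol. With the class's median instead, 34.0 kcal/mol less 14.8 kcal/mol makes 19.2 kcal/mol, 1.3 kcal/mol away from the computed 20.5 kcal/mol, outside the class's margin of 0.7 kcal/mol; the nearer estimate is the class's. This step's electronic reaction energy is better taken from ωB97M-V/def2-TZVP, which on the same geometries gives +27.8 kcal/mol.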